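The partner common to both reactions is `[CH2-:8][N+:1]#[C:4]CC`, in which C8 is the methylene end and C4 carries an ethyl group. It meets one of two alkynes, `C[C:9]#[C:5]CC(=O)OC` or `C[C:9]#[C:5]c1c(F)c(F)c(F)c(F)c1F`. In both alkynes C9 bears a methyl group. The group on C5 is what varies: a (methoxycarbonyl)methyl group in one, a pentafluorophenyl group in the other. Drawn for the (methoxycarbonyl)methyl member, the reaction is `CC[C:4]#[N+:1][CH2-:8].COC(=O)C[C:5]#[C:9]C>>CC[C:4]1=[N:1][CH2:8][C:5](CC(=O)OC)=[C:9]1C`. C8-C5 forms and C4-C9 forms. Each product holds a five-membered ring. The varied group therefore sits directly on a reacting atom, with the ring carbon of the aryl group or the methylene of the ester chain attached to C5.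

From the structures, the forecaster reasoned that a saturated methylene would insulate the ester from the triple bond. It expected the ester to act only inductively. That triple bond should stay essentially unactivated. The forecaster argued that the pentafluorophenyl ring would be conjugated directly with the triple bond. Its five fluorines should withdraw electrons strongly. That pull was expected to bring the alkyne's empty orbital down and to improve its interaction with C8, which the forecaster took for the nucleophilic end, probably mistakenly, since in a simple nitrile ylide that end is usually the nitrile carbon, C4. The forecaster concluded that the pentafluorophenyl member would have the lower barrier. It also guessed a size for the gap between the two barriers.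

Unless something else is named, barriers are counted from the complex of the two partners and given in electronic energy, in the gas phase, at ωB97M-V/def2-TZVP//B3LYP-D3(BJ)/def2-SVP. On the direction of the effect, the blind forecast that the pentafluorophenyl member would have the lower barrier holds: the barrier in electronic energy above the complex of the two partners at ωB97M-V/def2-TZVP//B3LYP-D3(BJ)/def2-SVP in the gas phase for the pentafluorophenyl member, 11.1 kcal/mol, is lower than that for the (methoxycarbonyl)methyl member, 16.0 kcal/mol. The blind forecast of 3.0 kcal/mol for the gap by which the pentafluorophenyl member would lie below the other, both barriers taken in electronic energy above the complex of the two partners at ωB97M-V/def2-TZVP//B3LYP-D3(BJ)/def2-SVP in the gas phase, came out 1.9 kcal/mol too small, which counts as a hit. From one member to the other, the barrier in electronic energy above the complex of the two partners at ωB97M-V/def2-TZVP//B3LYP-D3(BJ)/def2-SVP in the gas phase of the (methoxycarbonyl)methyl member lies 4.9 kcal/mol above that of the pentafluorophenyl member.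

Each member's transition state comes next, and by bond order is meant the Wiberg bond order in the IAO basis, by charge the IAO charge, at B3LYP-D3(BJ)/def2-SVP. The transition state is early in both members. The two members are about the same in the mean share of their change in bond order that the two forming bonds have made, the charge on C4, the charge on C8 and the charge on C5, all at the transition state. The varied group stands on C5, the atom that meets C8. The bonds to ask about are C8-C5 and then C4-C9. C8-C5 and C4-C9 are about equally far along at the transition state of the (methoxycarbonyl)methyl member. How evenly do the two forming bonds change? The synchronicity at the transition state of the (methoxycarbonyl)methyl member, 0.99, is larger than that at the transition state of the pentafluorophenyl member, 0.81. On C9, the alkyne carbon that carries the methyl group in both members, the charge on C9 at the transition state of the pentafluorophenyl member, -0.01 e, is more positive than that at the transition state of the (methoxycarbonyl)methyl member, -0.05 e. At the end of the path, where both products hold the new ring, the reaction energy in electronic energy between the minima at the two ends of the path at ωB97M-V/def2-TZVP//B3LYP-D3(BJ)/def2-SVP in the gas phase for the (methoxycarbonyl)methyl member, -90.9 kcal/mol, is higher than that for the pentafluorophenyl member, -92.4 kcal/mol. The calculation also gives the pentafluorophenyl member a barrier for the pentafluorophenyl member of 9.2 kcal/mol in electronic energy above the complex of the two partners at B3LYP-D3(BJ)/def2-SVP in the gas phase. The (methoxycarbonyl)methyl member comes to a barrier for the (methoxycarbonyl)methyl member of 15.7 kcal/mol in electronic energy above the complex of the two partners at B3LYP-D3(BJ)/def2-SVP in the gas phase.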